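Student: What actually happens when this carbene meets the triple bond of this alkyne, from one end of the path to the other?

Tutor: Let us go through it slowly and start at the reactant end, with the two molecules as they are drawn. One is `[Cl:6][C:1][Cl:7]`: a single carbon, C1, that carries the two chlorines Cl6 and Cl7 and nothing else. The other is `[CH:2]#[C:8]C(C)(C)C(F)(F)F`: its triple bond joins C2, which bears the hydrogen, to C8, and C8 is attached to a carbon that carries two methyl groups and a trifluoromethyl group. Here is the whole step with its labels: `[Cl:6][C:1][Cl:7].CC(C)(C(F)(F)F)[C:8]#[CH:2]>>CC(C)(C(F)(F)F)[C:8]1=[CH:2][C@@:1]1([Cl:6])[Cl:7]`. As drawn, from left to right, this step is an addition of a singlet carbene to an alkyne (a cyclopropene forms).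

Now read across the arrow and see what is new. Two bonds form, C1-C2 and C1-C8. The molecule on the right holds a three-membered ring with two chlorines on one of its corners. C2-C8 is drawn triple on the left and double on the right. On the right, C1 is bonded to C2 and C8 and still carries Cl6 and Cl7. Both new bonds end at C1, so the carbene carbon is the atom to keep an eye on. What the drawings leave open is the energy of this journey, and for that we need the calculation.

Two conventions apply to all the numbers that come. The level is B3LYP-D3(BJ)/def2-SVP in the gas phase and the energies are given in electronic energy, unless something else is named; a barrier is counted from the complex of the two partners. Also, the bond orders are of Wiberg's kind, in the IAO basis.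

Now take the carbene carbon and look at the distances from C1 to C2 and from C1 to C8. 1% into the stretch of the path in which the bonds change, the electronic energy at B3LYP-D3(BJ)/def2-SVP in the gas phase stands at 1.5 kcal/mol above the complex of the two partners; C1-C2 is 2.90 Å long (bond order 0.07), C1-C8 is 2.67 Å long (0.06).

Where does the transition state lie on this stretch? The transition state lies at 38% of the stretch of the path in which the bonds change.

And how high does it stand? The climb comes out as a 3.6 kcal/mol barrier in electronic energy above the complex of the two partners at B3LYP-D3(BJ)/def2-SVP in the gas phase. Beside it stands a 6.9 kcal/mol barrier in electronic energy above the complex of the two partners at ωB97M-V/def2-TZVP//B3LYP-D3(BJ)/def2-SVP in the gas phase.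

How far have the bond changes come at that point? Judged by how far the bond changes have come at the transition state, 24% on average (under 40% early, over 60% late), the transition state is early; the per cent of the stretch says where it lies on the way, which is another measure. Along the path the bonds change in one stage.

Now cross to the other side of the saddle point and read C1-C2 and C1-C8 once more. 98% into the stretch of the path in which the bonds change, the electronic energy at B3LYP-D3(BJ)/def2-SVP in the gas phase stands at 48.4 kcal/mol below the complex of the two partners; C1-C2 is 1.69 Å long (bond order 0.91), C1-C8 is 1.47 Å long (1.01). At 98% of that stretch the path is not yet at its end: the energy there lies 20.5 kcal/mol above the minimum at the product end of the path. The step has a reaction energy of -68.9 kcal/mol in electronic energy between the minima at the two ends of the path at B3LYP-D3(BJ)/def2-SVP in the gas phase.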